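`O=C([C+]([CH:4]=[CH2:3])[CH:7]=[CH2:8])C(F)(F)F`

Which bonds have to be made and broken between C3, C4, C7 and C8 in `O=C([C+]([CH:4]=[CH2:3])[CH:7]=[CH2:8])C(F)(F)F>>O=C(C1=[CH:7][CH2:8][CH2:3][CH+:4]1)C(F)(F)F`?

The step drawn here, read from left to right, is a 4 pi electrocyclic ring closure of a pentadienyl cation. One bond has to be made: C3-C8, between the two methylene ends of the chain. No bond between these four atoms breaks as drawn. C3-C4 drops to a single bond, and C7-C8 drops to a single bond.

Now take the reactant atom by atom. It is an open-chain cation, with its formal positive charge drawn on the central carbon, which carries no label and no hydrogen. That carbon has three neighbours: C4, C7 and the carbonyl carbon of a trifluoroacetyl group. C4 and C7 each bear one hydrogen and each starts a vinyl arm. C3 and C8, the ends of those arms, each bear two hydrogens. So the chain of five carbons runs C3, C4, the central carbon, C7, C8, with the trifluoroacetyl group attached at its middle. The carbonyl group and its trifluoromethyl group stand outside the chain, and the drawing shows the same bonds within them on both sides of the arrow.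

The product has a new five-membered ring, closed by C3-C8 and holding all five chain carbons. C3 and C8 are now neighbouring methylene carbons of that ring. C7 bears one hydrogen and is drawn with a double bond to the ring carbon that carries the trifluoroacetyl group. The positive charge is drawn on C4, which bears one hydrogen and is bonded to that same ring carbon.

Both barriers are electronic energies in the gas phase, counted from the reactant at its lowest located minimum, on geometries from B3LYP-D3(BJ)/def2-SVP. The barrier of this step: 6.4 kcal/mol at B3LYP-D3(BJ)/def2-SVP; 6.4 kcal/mol at B3LYP-D3(BJ)/def2-TZVP; the move, 0.0 kcal/mol. The 87 steps of its class computed alike show +0.1 kcal/mol in the median for that change, eight of ten between -0.8 kcal/mol and +0.4 kcal/mol: this step lies inside that span. A small median move, +0.1 kcal/mol: what counts on a next step of this class computed alike is the allowance, 0.9 kcal/mol around the barrier at B3LYP-D3(BJ)/def2-SVP with the median added: it held in eight of ten or more of these steps. This step's own sum, 6.5 kcal/mol, misses its barrier at B3LYP-D3(BJ)/def2-TZVP by 0.1 kcal/mol: within the allowance; with nothing added the two barriers lie 0.0 kcal/mol apart; this step is one of the 87 steps counted.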